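Notes to self on `N#Cc1ccc([CH2:9]/[CH:6]=[CH:5]\[CH:8]=[CH2:4])cc1>>N#Cc1ccc(/[CH:9]=[CH:6]\[CH:5]=[CH:8]/[CH3:4])cc1`. Start from the drawing. C9 is a saturated carbon that carries H9 and sits directly on the benzene ring, with the cyano group at the opposite ring position. On its other side C9 is joined to C6, and the chain runs on through C5 and C8 to C4, a terminal methylene end. The double bond between C6 and C5 is drawn cis. In the step H9-C9 breaks and H9-C4 forms. C9-C6 rises to a double bond and C5-C8 rises to a double bond, whereas C6-C5 drops to a single bond and C8-C4 drops to a single bond. The product `C/C=C\C=C/c1ccc(C#N)cc1` has a methyl group at the chain end and the diene attached to the ring.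

Before any numbers, the estimate from the structures alone. The forecaster reasoned that radical-like character developing at the benzylic carbon would spread into the ring. It thought the cyano group would help somewhat by accepting density. The forecaster judged the unsubstituted methylene end to be the easiest site to receive the hydrogen, so it expected a barrier under that of a bare pentadiene. For the reaction energy, the forecaster argued that conjugation of the diene with the ring should pull toward the product. It thought that turning the terminal alkene into an internal one should push the same way.

Convention for everything that comes now: unless something else is named, an energy here is an electronic energy at ωB97M-V/def2-TZVP on geometries from B3LYP-D3(BJ)/def2-SVP in the gas phase, and a barrier is counted from the reactant at its lowest located minimum. For this saddle point the calculation gives a barrier in electronic energy above the reactant at its lowest located minimum at ωB97M-V/def2-TZVP//B3LYP-D3(BJ)/def2-SVP in the gas phase that comes to 37.6 kcal/mol. The blind forecast of 32.0 kcal/mol for the barrier in electronic energy above the reactant at its lowest located minimum at ωB97M-V/def2-TZVP//B3LYP-D3(BJ)/def2-SVP in the gas phase was 5.6 kcal/mol too low. Across the step there is a reaction energy in electronic energy between the separate, relaxed molecules of the two sides at ωB97M-V/def2-TZVP//B3LYP-D3(BJ)/def2-SVP in the gas phase that comes to -2.3 kcal/mol. On that energy, the blind forecast of -7.0 kcal/mol for the reaction energy in electronic energy between the separate, relaxed molecules of the two sides at ωB97M-V/def2-TZVP//B3LYP-D3(BJ)/def2-SVP in the gas phase was 4.7 kcal/mol too low.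

Now the kinds of energy, one at a time. Zero-point energy is the vibrational energy a molecule keeps even in its lowest vibrational state. With it included I get a barrier in electronic energy with zero-point energy above the reactant at its lowest located minimum at ωB97M-V/def2-TZVP//B3LYP-D3(BJ)/def2-SVP in the gas phase that comes to 34.7 kcal/mol. Next comes a barrier in enthalpy above the reactant at its lowest located minimum at ωB97M-V/def2-TZVP//B3LYP-D3(BJ)/def2-SVP in the gas phase that comes to 33.9 kcal/mol. Then the free energy: going from electronic energy to free energy (harmonic, 1 atm) at B3LYP-D3(BJ)/def2-SVP in the gas phase moves the barrier, counted from the reactant at its lowest located minimum, by 0.7 kcal/mol, which counts as about the same. With the low modes treated differently, going from electronic energy to free energy (low modes after Grimme, 1 atm) at B3LYP-D3(BJ)/def2-SVP in the gas phase lowers the barrier, counted from the reactant at its lowest located minimum, by 1.6 kcal/mol. Changing the standard state leaves a barrier in free energy (harmonic, 1 M) above the reactant at its lowest located minimum at ωB97M-V/def2-TZVP//B3LYP-D3(BJ)/def2-SVP in the gas phase that comes to 36.9 kcal/mol.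

Same geometries, other levels: on the geometries optimised at B3LYP-D3(BJ)/def2-SVP, the saddle point's and those of the minima on both sides, the barrier in electronic energy above the reactant at its lowest located minimum in the gas phase comes to 33.1 kcal/mol at B3LYP-D3(BJ)/def2-SVP, 37.1 kcal/mol at M06-2X/def2-TZVP, 31.2 kcal/mol at PBE0-D3(BJ)/def2-SVP and 37.6 kcal/mol at ωB97M-V/def2-TZVP. Against the geometry's own level, going from B3LYP-D3(BJ)/def2-SVP to M06-2X/def2-TZVP//B3LYP-D3(BJ)/def2-SVP, in electronic energy in the gas phase, raises the barrier, counted from the reactant at its lowest located minimum, by 4.0 kcal/mol. Likewise, going from B3LYP-D3(BJ)/def2-SVP to PBE0-D3(BJ)/def2-SVP//B3LYP-D3(BJ)/def2-SVP, in electronic energy in the gas phase, lowers the barrier, counted from the reactant at its lowest located minimum, by 1.9 kcal/mol.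

Solvent models come at the end. For acetonitrile, going from the gas phase to the SMD (solvation model based on density) continuum model of acetonitrile at B3LYP-D3(BJ)/def2-SVP, in electronic energy, moves the barrier, counted from the reactant at its lowest located minimum, by 0.8 kcal/mol, which counts as about the same. For toluene, going from the gas phase to the SMD (solvation model based on density) continuum model of toluene at B3LYP-D3(BJ)/def2-SVP, in electronic energy, moves the barrier, counted from the reactant at its lowest located minimum, by 0.3 kcal/mol, which counts as about the same.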